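Which bonds have to be made and broken to get from one side to the other in `C[C:9](C)=[C:4](N)/[C:8](N)=[N:2]/N>>C[C:9]1(C)[N:2](N)[C:8](N)=[C:4]1N`?

The bond to be made is C9-N2, and three further bonds among the same four labelled atoms change their order: C4-C9, C8-C4 and C8-N2. Steps of two public data sets, computed anew, with the same pattern of forming, breaking and order-changing bonds between the same elements make up its class.

Take the reactant atom by atom. It is an open chain in which C9, C4, C8 and N2 stand in a row, joined by a double bond, a single bond and a double bond. C9 is the carbon at one end of the row, and it bears two methyl groups beside its double bond to C4. C4 bears an amino group, and C8 bears another amino group. N2, at the other end of the row, carries a third amino group through a nitrogen-nitrogen bond. The molecule thus holds four nitrogen atoms, and none of the four atoms of the row bears a hydrogen. No atom carries a formal charge on either side of the reaction.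

Now the changes. C9-N2 forms between the two ends of the row. C4-C9 drops to a single bond, C8-C4 rises to a double bond, and C8-N2 drops to a single bond. No bond breaks in this step, and no group changes the atom it sits on. At the saddle point the reacting atoms form a ring of four atoms.

What is new in the product is a four-membered ring closed by C9-N2, with a double bond between C8 and C4. C9 is now a ring carbon with four single bonds, two of them to its methyl groups, and N2 has three single bonds, to C9, to C8 and to its amino group.

Both barriers are electronic energies in the gas phase, counted from the minimum at the reactant end of the path, on geometries from B3LYP-D3(BJ)/def2-SVP. At B3LYP/def2-SVP this step's barrier is 46.7 kcal/mol, at B3LYP-D3(BJ)/def2-SVP 46.3 kcal/mol: a move by -0.4 kcal/mol. Eight of ten of the 261 steps of its class computed alike show a move between -0.7 kcal/mol and +0.4 kcal/mol, with a median of -0.1 kcal/mol: this step lies inside that span. The class's median move, -0.1 kcal/mol, is small: what counts on a next step of this class computed alike is the allowance: the barrier at B3LYP/def2-SVP with the median added came within 0.6 kcal/mol of the barrier at B3LYP-D3(BJ)/def2-SVP in eight of ten or more of these steps. This step's own sum, 46.6 kcal/mol, misses its barrier at B3LYP-D3(BJ)/def2-SVP by 0.3 kcal/mol: within the allowance; with nothing added the two barriers lie 0.4 kcal/mol apart; this step is itself among the 261 steps counted.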